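`O=C(c1ccccc1)c1cc2c([nH]c1=O)CCC[C:2]2=[O:4].[MnH:6]<-1<-2(<-[C-]#[O+])(<-[P:3](C)(CC[NH:7]2CC[P:5]1(C)C)C)<-[C-]#[O+]`

The organic partner is a pyridone carrying a benzoyl group and fused to a six-membered ring, and that ring holds the ketone C2-O4, the site that receives the hydrogen from manganese. Here is the step: `O=C(c1ccccc1)c1cc2c([nH]c1=O)CCC[C:2]2=[O:4].[MnH:6]<-1<-2(<-[C-]#[O+])(<-[P:3](C)(CC[NH:7]2CC[P:5]1(C)C)C)<-[C-]#[O+]>>[Mn+:6]<-1<-2(<-[P:3](CC[NH:7]1CC[P:5]2(C)C)(C)C)(<-[C-]#[O+])<-[C-]#[O+].O=C(c1ccccc1)c1cc2c([nH]c1=O)CCC[C@H:2]2[O-:4]`. What happens here is the shift of a hydride from a pincer complex of manganese to a carbonyl group, as far as the ion pair. The hydrogen on the move, H6, starts on Mn6. Both geometries and energies were computed with OrbMol v2, a neural network potential. An arrow in the drawing is a bond whose two electrons come from the ligand. At the start Mn6 bears two carbon monoxide ligands and an amine pincer with two dimethylphosphino arms. The arms run from N7 out to P3 and P5, and both phosphorus atoms sit on the metal. The complex was computed as a singlet throughout. As the drawing has it, C2-H6 forms, and Mn6-H6 breaks. After the step, C2 carries the former H6, O4 bears the negative charge and the metal bears the positive one.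

Does the amine hydrogen H7 take part, and does H6 leave the metal entirely? H7 stays on N7, and at the end it holds O4 in an ion pair, and its own move was not followed. Though it is not drawn, at the end H6 is still held by Mn6 as well. At the start the two molecules make up a single complex. No bond lengths are given for the start and the end, as too few were checked.

How far has H6 travelled at the saddle point? C2-H6 is 1.57 Å at the saddle, and Mn6-H6 reads 1.71 Å at the transition state. The angle Mn6-H6-C2 is 147° in the transition state. What is the ketone doing meanwhile, and has it reached H7? At the saddle point O4-C2 stands at 1.25 Å. O4···H7 reads 1.87 Å at the saddle point, and N7-H7 stands at 1.03 Å at the transition state. Does the pincer stay on the metal? At the transition state Mn6-N7 measures 2.15 Å, and Mn6-P3 stands at 2.24 Å at the saddle. At the saddle point Mn6-P5 is 2.28 Å.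

What does the crossing cost, and what does the return cost? OrbMol v2 approximates ωB97M-V/def2-TZVPD; a small network trained at this level on like steps corrected the electronic energies. The electronic energies include no zero-point energy, and a hydrogen moves in this step. Values are gas-phase electronic energy, counted from the first minimum. Going forward, the hydride crosses a 12.6 kcal/mol barrier. Only one starting arrangement and conformer of the partners was followed. The end lies 10.8 kcal/mol above the start. The ion pair faces a return barrier of 1.8 kcal/mol. One barrier of the step, forward or back, is near the method's error.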